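`Brc1ccc([CH2:9][OH:6])cc1.C1CC1[N:4]=[CH2:8]>>Brc1ccc([CH:9]=[O:6])cc1.C1CC1[NH:4][CH3:8]`

`C1COC([CH2:9][OH:6])O1.C1CC1[N:4]=[CH2:8]>>C1COC([CH:9]=[O:6])O1.C1CC1[NH:4][CH3:8]`

The two reactions drawn here belong to one class: read from left to right, each is an uncatalysed transfer of two hydrogens from an alcohol to an imine.

What stays the same in both: the imine, with a cyclopropyl group on N4 and a methylene carbon, C8, double-bonded to N4, and the reacting end of the alcohol, a carbon C9 that carries H9 and the hydroxyl oxygen O6, with H6 on O6. The bond changes are the same too. H9 moves from C9 to C8: H9-C9 breaks and H9-C8 forms. H6 moves from O6 to N4: O6-H6 breaks and H6-N4 forms. C9-O6 rises to a double bond, and C8-N4 drops to a single bond.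

The one changed group is the group on C9, so it sits directly on a reacting atom, the carbon that gives up H9. In the 4-bromophenyl member it is a benzene ring with bromine at the position opposite the attachment point. In the 1,3-dioxolan-2-yl member it is a five-membered ring of three carbons and two oxygens, attached through the carbon between the two oxygens. Each member ends as an aldehyde, with the changed group still on C9. Both give the same amine: N4 bears the former H6, the cyclopropyl group and C8, now a methyl carbon.

The two barriers have the same kind of zero: the separated molecules; the level and the medium stay the same throughout: B3LYP-D3(BJ)/def2-SVP, in the gas phase; no structure is optimised anew for the other kind of energy: geometries and harmonic frequencies are those of B3LYP-D3(BJ)/def2-SVP; at 1.0 kcal/mol or less a gap counts as too close to call; a free energy here means 298.15 K and an ideal gas at 1 atm for every molecule; from two separated molecules a barrier in free energy also counts the free motion that is lost when the two move as one at the saddle point, which the electronic energy leaves out. The barriers in electronic energy are 17.1 kcal/mol for the 4-bromophenyl member and 18.8 kcal/mol for the 1,3-dioxolan-2-yl member: the two lie 1.7 kcal/mol apart, and the 4-bromophenyl member has the lower barrier. For the 4-bromophenyl member the barrier in free energy is 26.6 kcal/mol, for the 1,3-dioxolan-2-yl member it is 29.2 kcal/mol: the 4-bromophenyl member has the lower barrier, by 2.6 kcal/mol. Going from electronic energy to free energy, the barrier of the 4-bromophenyl member moves by +9.5 kcal/mol, that of the 1,3-dioxolan-2-yl member by +10.4 kcal/mol; with its sign, as the 1,3-dioxolan-2-yl member's barrier less the 4-bromophenyl member's, the gap reads +1.7 kcal/mol and then +2.6 kcal/mol: a move of 0.9 kcal/mol. For the 192 pairs counted in this class, which 189 reactions make up, a barrier's move has a median size of 10.4 kcal/mol, a gap's move one of 0.4 kcal/mol, and eight of ten gaps move by no more than 1.0 kcal/mol; taken over the 103 pairs whose gap is called in electronic energy: the same order in free energy in 88, the other order in none, too close to call in 15; this pair is one of those counted. If a further pair of this class is in question, carry the gap over from electronic energy to free energy unchanged and allow 1.0 kcal/mol, which covers eight cases of ten; against a gap's 0.4 kcal/mol, a barrier's own median move is 10.4 kcal/mol: twice as much or more; these numbers are on the change of the kind of energy alone, not on how true the harmonic treatment is. The gap of this pair moves by 0.9 kcal/mol, which lies within the 1.0 kcal/mol that covers eight cases of ten; the order of the two holds, with the 4-bromophenyl member the lower in electronic energy as in free energy.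

How often such an estimate holds was counted on some computed cases of the class; for further cases it may hold less often.

Outside that comparison, on the same geometries, the more reliable ωB97M-V/def2-TZVP gives electronic barriers of 27.7 kcal/mol for the 4-bromophenyl member and 29.7 kcal/mol for the 1,3-dioxolan-2-yl member.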